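`c1coc(/[CH:8]=[CH:3]/[CH:5]=[CH2:1])c1.O=C[C:4](Cl)=[CH2:2]`

The bonds to be made are C1-C2 and C8-C4, in the step `c1coc(/[CH:8]=[CH:3]/[CH:5]=[CH2:1])c1.O=C[C:4](Cl)=[CH2:2]>>O=C[C@@:4]1(Cl)[C@H:8](c2ccco2)[CH:3]=[CH:5][CH2:1][CH2:2]1`. No bond breaks as drawn: C2-C4 drops to a single bond, C1-C5 drops to a single bond, C3-C8 drops to a single bond, and C5-C3 rises to a double bond. C4 carries the chlorine and the formyl group, and C8 carries the five-membered oxygen ring. The step drawn here, read from left to right, is a Diels-Alder reaction. At the transition state under discussion, the reacting atoms form a ring of six atoms, and its shape is exo, with the formyl group s-cis to the C2-C4 double bond.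

One saddle point connects these structures, yet its barrier can be quoted in several ways. How high is it in the plainest convention? What number stands in its place as each further term enters the energy?

The setting, unless another is named: electronic energy, ωB97M-V/def2-TZVP//B3LYP-D3(BJ)/def2-SVP, the gas phase, with a barrier measured from the separated molecules. In that setting, the calculation finds a 13.8 kcal/mol barrier in electronic energy above the separated molecules at ωB97M-V/def2-TZVP//B3LYP-D3(BJ)/def2-SVP in the gas phase.

Next, the step carries a 15.7 kcal/mol barrier in electronic energy with zero-point energy above the separated molecules at ωB97M-V/def2-TZVP//B3LYP-D3(BJ)/def2-SVP in the gas phase. Going from electronic energy to electronic energy with zero-point energy at B3LYP-D3(BJ)/def2-SVP in the gas phase raises the barrier, counted from the separated molecules, by 1.9 kcal/mol.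

Then the computed step has a 15.0 kcal/mol barrier in enthalpy above the separated molecules at ωB97M-V/def2-TZVP//B3LYP-D3(BJ)/def2-SVP in the gas phase. Going from electronic energy to enthalpy at B3LYP-D3(BJ)/def2-SVP in the gas phase raises the barrier, counted from the separated molecules, by 1.2 kcal/mol.

One rung on, the calculation places the step at a 28.9 kcal/mol barrier in free energy (harmonic, 1 atm) above the separated molecules at ωB97M-V/def2-TZVP//B3LYP-D3(BJ)/def2-SVP in the gas phase. Going from electronic energy to free energy (harmonic, 1 atm) at B3LYP-D3(BJ)/def2-SVP in the gas phase raises the barrier, counted from the separated molecules, by 15.1 kcal/mol.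

How the low modes are treated is a further choice. With that choice made, the step has a 29.8 kcal/mol barrier in free energy (low modes after Grimme, 1 atm) above the separated molecules at ωB97M-V/def2-TZVP//B3LYP-D3(BJ)/def2-SVP in the gas phase. Going from electronic energy to free energy (low modes after Grimme, 1 atm) at B3LYP-D3(BJ)/def2-SVP in the gas phase raises the barrier, counted from the separated molecules, by 16.0 kcal/mol.

One convention remains open. The standard state of a free energy for dissolved molecules is the fixed reference concentration to which each species is referred, where a pressure standard state refers each species to a fixed pressure. On this footing, the harmonic treatment brings a 27.0 kcal/mol barrier in free energy (harmonic, 1 M) above the separated molecules at ωB97M-V/def2-TZVP//B3LYP-D3(BJ)/def2-SVP in the gas phase. The treatment of the low modes brings a 27.9 kcal/mol barrier in free energy (low modes after Grimme, 1 M) above the separated molecules at ωB97M-V/def2-TZVP//B3LYP-D3(BJ)/def2-SVP in the gas phase. Going from electronic energy to free energy (harmonic, 1 M) at B3LYP-D3(BJ)/def2-SVP in the gas phase raises the barrier, counted from the separated molecules, by 13.2 kcal/mol. Likewise, going from electronic energy to free energy (low modes after Grimme, 1 M) at B3LYP-D3(BJ)/def2-SVP in the gas phase raises the barrier, counted from the separated molecules, by 14.1 kcal/mol.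

Beyond the saddle point lies `O=C[C@:4]1(Cl)[CH2:2][CH2:1][CH:5]=[CH:3][C@H:8]1c1ccco1`, whose new six-membered ring holds the double bond C5-C3. The step has a reaction energy of -39.6 kcal/mol in electronic energy between the minima at the two ends of the path at ωB97M-V/def2-TZVP//B3LYP-D3(BJ)/def2-SVP in the gas phase. The path shows a reaction energy of -33.6 kcal/mol in electronic energy between the minima at the two ends of the path at B3LYP-D3(BJ)/def2-SVP in the gas phase.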